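`COC(=O)C[NH2+:4][BH3-:5].COC[CH:3]=[O:7]>>COC(=O)C[NH:4][BH2:5].COC[CH2:3][OH:7]`

`COC(=O)C[NH2+:4][BH3-:5].C1CC1[CH:3]=[O:7]>>COC(=O)C[NH:4][BH2:5].C1CC1[CH2:3][OH:7]`

The pair shown is made of two reactions of a single class: from left to right as drawn, a transfer of two hydrogens from an amine borane to a carbonyl group each time.

One group is swapped: the methoxymethyl member has a methoxymethyl group on C3, and the cyclopropyl member has a cyclopropyl ring there. Left-hand side, both members: an amine borane and an aldehyde. In the amine borane, N4 carries H4 and the methylene of a methyl ester, B5 carries H5, N4 has a formal plus and B5 a formal minus. In the aldehyde, C3 is double-bonded to O7. Right-hand side, both members: an aminoborane with no formal charge on N4 or B5, and a primary alcohol.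

Now the bonds. H4-O7 and H5-C3 are new on the right. H4-N4 and B5-H5 are gone. C3-O7 drops to a single bond.

Position of the swapped group: on the left it is attached directly to C3, the carbonyl carbon of the aldehyde. On the right it is attached directly to C3, the carbon of the alcohol that bears O7. On both sides, then, it stands on an atom whose bonds change, and none of its own bonds is among those that form or break. In the methoxymethyl member, the ether oxygen of the group is two bonds away from C3.

Neither the kind of energy nor the level changes: each number is an electronic reaction energy at B3LYP-D3(BJ)/def2-SVP; for both members the reaction energy is taken between the separate, relaxed molecules of the two sides, right-hand side less left-hand side; reactants and products keep their gas-phase structures, and the solvent model is applied to these in a single-point calculation; reaction energies are ranked with their signs, the more negative being the lower, and not ranked at 1.0 kcal/mol or less apart.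

The methoxymethyl member's reaction energy in the gas phase amounts to -24.3 kcal/mol, the cyclopropyl member's to -16.7 kcal/mol: the methoxymethyl member is lower in reaction energy by 7.6 kcal/mol.

In a conductor-like polarizable continuum model of acetonitrile the methoxymethyl member shows a reaction energy of -14.6 kcal/mol, the cyclopropyl member one of -8.6 kcal/mol; the difference comes to 6.0 kcal/mol, and the lower value belongs to the methoxymethyl member.

On paper, the cyclopropyl member's reaction forwards and the methoxymethyl member's backwards add up to an exchange, whose energy is the cyclopropyl member's reaction energy less the methoxymethyl member's.

From the gas phase to the conductor-like model of acetonitrile, +9.7 kcal/mol is the shift of the methoxymethyl member's reaction energy and +8.1 kcal/mol that of the cyclopropyl member's; the difference between the two changes by 1.6 kcal/mol, from +7.6 kcal/mol to +6.0 kcal/mol.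

For 271 pairs from 249 reactions of the class, one reaction energy shifts by 10.4 kcal/mol and a pair's difference by 0.6 kcal/mol (median sizes); in eight pairs out of ten the difference changes by 1.3 kcal/mol at most; a lower member is named in the gas phase in 198 pairs; in the conductor-like model of acetonitrile that member stays lower in 183, gives way in 1, and the call is too close in 14; this pair is part of that count.

For one more pair from the class, take the difference as it stands in the gas phase and use that value in the conductor-like model of acetonitrile: eight pairs out of ten stay within 1.3 kcal/mol; the ranking is kept in 183 of 198 ranked pairs; for a single reaction energy the median shift is 10.4 kcal/mol, two times the difference's 0.6 kcal/mol or more; whether the continuum model is right in itself, these counts do not say.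

This pair's own difference changes by 1.6 kcal/mol between the two settings, outside the rule's 1.3 kcal/mol; in the gas phase as in the conductor-like model of acetonitrile, the lower reaction energy belongs to the methoxymethyl member.

How often such an estimate holds was counted on some computed cases of the class; for further cases it may hold less often.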